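The hydrogen member: `C[SiH:1](C)[CH2:3][CH:6]=[O:2]>>C[SiH:1](C)[O:2][CH:6]=[CH2:3]`. The isopropoxy member: `CC(C)O[C:6](=[O:2])[CH2:3][SiH:1](C)C>>CC(C)O[C:6]([O:2][SiH:1](C)C)=[CH2:3]`.

The pair shown is made of two reactions of a single class: from left to right as drawn, a 1,3-shift of a silyl group from carbon to oxygen each time.

Same core on the left-hand side of both: silicon Si1, carrying two methyl groups and one hydrogen, is bonded to the methylene carbon C3, C3 is bonded to C6, and C6 is double-bonded to O2. Filling in the rest of the left-hand side, the hydrogen member starts from a silyl-substituted aldehyde, and the isopropoxy member starts from the isopropyl ester of a silyl-substituted acetic acid. On the right-hand side, the hydrogen member has a silyl enol ether and the isopropoxy member a silyl ketene acetal, each with a terminal methylene at C3.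

Bond changes, the same for both: Si1-O2 is the new bond and Si1-C3 is lost. C3-C6 rises to a double bond, and C6-O2 drops to a single bond.

The one changed group is the substituent on C6: a hydrogen in the hydrogen member, an isopropoxy group bonded through its own oxygen in the isopropoxy member. On both sides it sits directly on C6, the atom shared by C3-C6 and C6-O2. That places it next to C3 and O2, the two atoms that trade the bond to Si1.

Both reaction energies are defined alike: the difference between the reactant and the product, each at its lowest located minimum, with the left-hand side subtracted; reaction energies are ranked with their signs, the more negative being the lower, and not ranked at 1.0 kcal/mol or less apart; structures are not part of the comparison: reactants and products are those optimised at B3LYP-D3(BJ)/def2-SVP for both levels; the four reaction energies are electronic energies, computed for the gas phase.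

The hydrogen member's reaction energy at B3LYP-D3(BJ)/def2-SVP amounts to -9.5 kcal/mol, the isopropoxy member's to 6.0 kcal/mol; the hydrogen member's reaction energy is the lower of the two, by 15.5 kcal/mol.

For the reaction energy at B3LYP-D3(BJ)/def2-TZVP the calculation returns -11.7 kcal/mol for the hydrogen member and 4.1 kcal/mol for the isopropoxy member; the two differ by 15.8 kcal/mol, with the hydrogen member the lower.

On paper, the isopropoxy member's reaction forwards and the hydrogen member's backwards add up to an exchange, whose energy is the isopropoxy member's reaction energy less the hydrogen member's.

Putting B3LYP-D3(BJ)/def2-TZVP in place of B3LYP-D3(BJ)/def2-SVP shifts the hydrogen member's reaction energy by -2.2 kcal/mol and the isopropoxy member's by -1.9 kcal/mol; the difference reads +15.5 kcal/mol at B3LYP-D3(BJ)/def2-SVP and +15.8 kcal/mol at B3LYP-D3(BJ)/def2-TZVP and so changes by 0.3 kcal/mol.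

For this class the count runs over 196 pairs, which draw on 185 reactions: signs aside, the median is 2.4 kcal/mol for a reaction energy's shift and 0.5 kcal/mol for a difference's change, and 0.8 kcal/mol bounds the change in eight pairs out of ten; a lower member can be named at B3LYP-D3(BJ)/def2-SVP in 145 pairs: at B3LYP-D3(BJ)/def2-TZVP the same member is lower in 132, the other in none, and the call is too close in 13; this pair is part of that count.

In the case of one more pair from this class, no correction is applied: the difference at B3LYP-D3(BJ)/def2-SVP is taken over at B3LYP-D3(BJ)/def2-TZVP, and eight times out of ten that misses by 0.8 kcal/mol or less; of the 145 ranked pairs the ranking survives in 132; the 0.5 kcal/mol of a difference compares with 2.4 kcal/mol for a reaction energy on its own: at least double; the counts compare one setting with the other and give no verdict on either level.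

The rule, applied to this pair, misses by 0.3 kcal/mol, within the 0.8 kcal/mol allowed; at B3LYP-D3(BJ)/def2-SVP as at B3LYP-D3(BJ)/def2-TZVP, the lower reaction energy belongs to the hydrogen member.

How often such an estimate holds was counted on some computed cases of the class; for further cases it may hold less often.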